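Both reactions start from a butadiene with one substituent on an inner carbon, and both use the same aldehyde, `CCOCC=O`. The bromo member has the diene `C=CC(=C)Br`, and the methylsulfonyl member has the diene `C=CC(=C)S(C)(=O)=O`. The whole change, drawn for the bromo member, is `Br[C:8]([CH:5]=[CH2:2])=[CH2:1].CCOC[CH:4]=[O:7]>>CCOC[C@@H:4]1[CH2:2][CH:5]=[C:8](Br)[CH2:1][O:7]1`. The methylsulfonyl member differs from it only in the group on C8, and it ends in `CCOC[C@@H:4]1[CH2:2][CH:5]=[C:8](S(C)(=O)=O)[CH2:1][O:7]1`. Both products contain a six-membered ring with one oxygen atom in it, and C4 carries the same ethoxymethyl arm in both.

Two bonds form: C2-C4 joins one end of the diene to the carbonyl carbon, and C1-O7 joins the other end to the carbonyl oxygen. C4-O7 drops to a single bond. C8-C1 and C2-C5 drop to a single bond as well, and C5-C8 rises to a double bond. C8 takes part in neither forming bond. It stands next to C1, one end of the forming C1-O7, and two bonds away from C2, one end of the forming C2-C4.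

From these structures the forecaster reasoned that the diene would supply electron density and that C4 would accept it. It expected any loss of density from the diene to raise the barrier. The forecaster thought a bromo group would withdraw mildly and would give back density through its lone pairs. It judged that such a diene would stay close to the parent butadiene in reactivity. A methylsulfonyl group on C8 was thought to be a strong acceptor in conjugation with the C8-C1 double bond. Such a group should drain density from the whole diene and should make C2 a poorer nucleophile toward C4. The forecaster concluded that the bromo member would have the lower barrier and that the electronic effect would set the size of the gap.

Unless something else is named, an energy here is an electronic energy at ωB97M-V/def2-TZVP on geometries from B3LYP-D3(BJ)/def2-SVP in the gas phase and a barrier is counted from the separated molecules. On the order of the two barriers, the blind forecast that the bromo member would have the lower barrier does not hold: the barrier in electronic energy above the separated molecules at ωB97M-V/def2-TZVP//B3LYP-D3(BJ)/def2-SVP in the gas phase for the methylsulfonyl member, 21.2 kcal/mol, is lower than that for the bromo member, 28.0 kcal/mol. As computed, the barrier in electronic energy above the separated molecules at ωB97M-V/def2-TZVP//B3LYP-D3(BJ)/def2-SVP in the gas phase of the methylsulfonyl member lies 6.8 kcal/mol below that of the bromo member. The blind forecast of 3.0 kcal/mol for the gap by which the bromo member would lie below the other, both barriers taken in electronic energy above the separated molecules at ωB97M-V/def2-TZVP//B3LYP-D3(BJ)/def2-SVP in the gas phase, came out 9.8 kcal/mol too large.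

What do the two transition states look like? In both members the reacting atoms form a ring of six atoms, on an exo path. By bond order is meant the Wiberg bond order in the IAO basis, at B3LYP-D3(BJ)/def2-SVP. The transition state is central in both members, and the two members are about the same in the share of its change in bond order that C2-C4 has made and the share of its change in bond order that C1-O7 has made, all at the transition state.

The lengths come next, bond by bond. C8 carries the varied group and is bonded to C1. The forming bond at C1 is C1-O7, and here C1-O7 at the transition state of the bromo member, 2.03 Å, is longer than that bond at the transition state of the methylsulfonyl member, 1.98 Å. At the other end of the diene, C2-C4 at the transition state of the bromo member, 2.06 Å, is shorter than that bond at the transition state of the methylsulfonyl member, 2.10 Å.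

Where the step ends is a separate question, and there the reaction energy in electronic energy between the separate, relaxed molecules of the two sides at ωB97M-V/def2-TZVP//B3LYP-D3(BJ)/def2-SVP in the gas phase for the methylsulfonyl member, -31.8 kcal/mol, is lower than that for the bromo member, -29.3 kcal/mol. The optimised structures carry energies of their own: the barrier in electronic energy above the separated molecules at B3LYP-D3(BJ)/def2-SVP in the gas phase for the bromo member, 21.7 kcal/mol, is higher than that for the methylsulfonyl member, 14.4 kcal/mol.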